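Which atoms join up in this step, and what margin do I keep on a number quoted for a step of its kind?

Start with the groups at the reacting atoms, and keep the drawn step in view: `CCc1cccc([C:9]#[N+:5][S-:6])c1.N#C[C:2]#[C:7]C#N>>CCc1cccc(-[c:9]2[n:5][s:6][c:7](C#N)[c:2]2C#N)c1`. The step drawn here, read from left to right, is a 1,3-dipolar cycloaddition of a nitrile sulfide to an alkyne.

The nitrile sulfide `CCc1cccc([C:9]#[N+:5][S-:6])c1` has a chain of three reacting atoms. C9, at one end, carries a benzene ring, and that ring has an ethyl group meta to C9. N5 stands in the middle with a formal plus charge, and S6, at the other end, carries a formal minus charge and no further group. The partner `N#C[C:2]#[C:7]C#N` is an alkyne whose two carbons, C2 and C7, each carry one cyano group, and neither bears a hydrogen. This molecule is symmetric as drawn, so the labels C2 and C7 are what tell its two carbons apart.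

The product `CCc1cccc(-[c:9]2[n:5][s:6][c:7](C#N)[c:2]2C#N)c1` is an isothiazole, a five-membered ring of three carbons, one nitrogen and one sulfur, and it has no formal charge. Two bonds are new on the product side: C9-C2 and S6-C7. C9-C2 joins the carbon that bears the benzene ring to one alkyne carbon, and S6-C7 joins the sulfur to the other. No bond breaks. On the reactant side, C9-N5 and C2-C7 are drawn as triple bonds; on the product side, each is a bond of the ring. C7, bonded to S6, bears one cyano group, and C2, bonded to C9, bears the other.

The comparison is of electronic energies in the gas phase; a reaction energy is the difference between the separate, relaxed molecules of the two sides; the geometries come from B3LYP-D3(BJ)/def2-SVP and stay the same at both levels. From B3LYP/def2-SVP to B3LYP-D3(BJ)/def2-SVP this step's reaction energy goes from -67.2 kcal/mol to -77.0 kcal/mol; that is a shift of -9.8 kcal/mol. Among the 396 steps counted for this class, the median shift is -8.8 kcal/mol, with eight of ten between -10.6 kcal/mol and -7.0 kcal/mol; this step is among those counted and lies inside that span. With a further step of this class in hand, the reaction energy at B3LYP-D3(BJ)/def2-SVP is estimated as the one at B3LYP/def2-SVP less 8.8 kcal/mol, with a margin of 1.8 kcal/mol, that span's farthest reach from its median; such a margin covers the move from one level to the other and says nothing of the error left at the second. Worked on this step, -67.2 kcal/mol less 8.8 kcal/mol makes -76.0 kcal/mol, against -77.0 kcal/mol at B3LYP-D3(BJ)/def2-SVP, 1.0 kcal/mol away, inside the margin. B3LYP-D3(BJ)/def2-SVP puts this step's reaction energy too high: on the same geometries ωB97M-V/def2-TZVP gives -88.4 kcal/mol.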